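Let us begin with the groups around the reacting atoms in `FC1(F)CC(=[S:1])C1.CC(C)[C:6](=[O:2])[O:5][OH:9]>>FC1(F)CC(=[S:1]=[O:9])C1.CC(C)[C:6]([OH:2])=[O:5]`. The first molecule is a four-membered carbon ring with two fluorines on one ring carbon. The ring carbon across from those fluorines carries S1 as a doubly bonded sulfur. In the second molecule an isopropyl group stands on C6, and C6 also bears O2 and O5. O5 is joined to O9, and O9 carries H9, so the chain ends in a hydroxyl group. Reading across the arrow, S1-O9 forms, H9-O2 forms, O9-H9 breaks and O9-O5 breaks. As drawn, O5-C6 rises to a double bond and C6-O2 drops to a single bond.

The step drawn here, read from left to right, is an oxidation of a thiocarbonyl compound at sulfur to a sulfine (a thiocarbonyl oxide) by a peracid.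

Now, what would one expect from these structures alone? The forecaster pictured S1 attacking O9 in a single transition state, with H9 moving over to O2. It reasoned that a thiocarbonyl sulfur should be an excellent nucleophile toward an electrophilic peroxide oxygen. The two fluorines were thought to dampen that nucleophilicity slightly. The forecaster argued that a proton relay built into the same transition state should keep the barrier low. For the energy of the whole step, the forecaster reasoned that a very weak oxygen-oxygen single bond is traded for a strong sulfur-oxygen double bond. It also expected the new sulfur-oxygen bond to be somewhat less robust, with the sulfur already doubly bonded to carbon.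

Time to put numbers on the board. Unless the sentence names something else, read every energy as electronic energy at ωB97M-V/def2-TZVP on geometries from B3LYP-D3(BJ)/def2-SVP in the gas phase and every barrier as measured from the separated molecules.

How high is the climb? The calculation arrives at a barrier that comes to 18.7 kcal/mol in electronic energy above the separated molecules at ωB97M-V/def2-TZVP//B3LYP-D3(BJ)/def2-SVP in the gas phase. The blind forecast of 12.0 kcal/mol for the barrier in electronic energy above the separated molecules at ωB97M-V/def2-TZVP//B3LYP-D3(BJ)/def2-SVP in the gas phase lies 6.7 kcal/mol under the calculated value.

Now we walk through the other kinds of energy, one term at a time. Zero-point energy is the vibrational energy that a molecule keeps even in its lowest state. With that term included we have a barrier that comes to 17.9 kcal/mol in electronic energy with zero-point energy above the separated molecules at ωB97M-V/def2-TZVP//B3LYP-D3(BJ)/def2-SVP in the gas phase. Enthalpy comes next, and there we find a barrier that comes to 18.1 kcal/mol in enthalpy above the separated molecules at ωB97M-V/def2-TZVP//B3LYP-D3(BJ)/def2-SVP in the gas phase. Free energy is the next stop on our walk, and it brings a barrier that comes to 28.2 kcal/mol in free energy (harmonic, 1 atm) above the separated molecules at ωB97M-V/def2-TZVP//B3LYP-D3(BJ)/def2-SVP in the gas phase. Treating the low modes separately, we arrive at a barrier that comes to 30.2 kcal/mol in free energy (low modes after Grimme, 1 atm) above the separated molecules at ωB97M-V/def2-TZVP//B3LYP-D3(BJ)/def2-SVP in the gas phase.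

The standard state is the last thing we vary. The harmonic treatment gives a barrier that comes to 26.3 kcal/mol in free energy (harmonic, 1 M) above the separated molecules at ωB97M-V/def2-TZVP//B3LYP-D3(BJ)/def2-SVP in the gas phase. The treatment of the low modes gives a barrier that comes to 28.3 kcal/mol in free energy (low modes after Grimme, 1 M) above the separated molecules at ωB97M-V/def2-TZVP//B3LYP-D3(BJ)/def2-SVP in the gas phase.

Where does the step lead? The path ends with a reaction energy of -52.4 kcal/mol in electronic energy between the minima at the two ends of the path at ωB97M-V/def2-TZVP//B3LYP-D3(BJ)/def2-SVP in the gas phase. We also have a reaction energy of -41.0 kcal/mol in electronic energy between the minima at the two ends of the path at B3LYP-D3(BJ)/def2-SVP in the gas phase. The step delivers a reaction energy of -46.0 kcal/mol in electronic energy between the separate, relaxed molecules of the two sides at ωB97M-V/def2-TZVP//B3LYP-D3(BJ)/def2-SVP in the gas phase. The blind forecast of -50.0 kcal/mol for the reaction energy in electronic energy between the separate, relaxed molecules of the two sides at ωB97M-V/def2-TZVP//B3LYP-D3(BJ)/def2-SVP in the gas phase lies 4.0 kcal/mol under the calculated value.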